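How far along its path does the saddle point of this step lie, and where does that place the step among others of its class?

In `C[N:6]=[N+:8]=[N-:5].C/[CH:4]=[CH:7]/C=O>>C[N:6]1[N:8]=[N:5][C@H:7](C=O)[C@H:4]1C`, a methyl group sits on N6, a methyl group sits on C4, and an aldehyde group sits on C7. As drawn, from left to right, this step is a 1,3-dipolar cycloaddition of an azide to an alkene.

One partner is methyl azide, `C[N:6]=[N+:8]=[N-:5]`, a chain of three nitrogen atoms with N8 in the middle. N6 carries the methyl group and is doubly bonded to N8. N8 bears the formal positive charge. N5, the open end of the chain, carries no substituent, bears the formal negative charge and is doubly bonded to N8 as well.

The other partner is crotonaldehyde, `C/[CH:4]=[CH:7]/C=O`, an open chain of four carbon atoms. Its double bond is C4-C7, and each of these two carbon atoms carries one hydrogen. C4 is bonded to the methyl carbon, and C7 is bonded directly to the aldehyde carbon, which places the carbon-oxygen double bond next to a reacting atom. The methyl and aldehyde groups are drawn trans across C4-C7.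

Two bonds form, each between an end of the azide and a carbon of the alkene. N6-C4 forms and joins the nitrogen bearing a methyl group to the carbon bearing a methyl group. N5-C7 forms and joins the unsubstituted end nitrogen to the carbon bearing the aldehyde group. In the same step, C4-C7 drops to a single bond and N6-N8 drops to a single bond. N8-N5 is drawn as a double bond on both sides of the arrow. The methyl groups and the aldehyde group keep their places on N6, C4 and C7.

The product is `C[N:6]1[N:8]=[N:5][C@H:7](C=O)[C@H:4]1C`, and no formal charge remains in it. Its ring runs through N6, N8, N5, C7 and C4, and C4 and C7 are drawn with defined configurations. At the saddle point the reacting atoms form a ring of five atoms, and in that transition state the aldehyde's carbonyl group is s-cis to the reacting C4-C7 double bond.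

Counted from the complex of the two partners, the energies are electronic, at B3LYP-D3(BJ)/def2-SVP in the gas phase; how far a bond has come is measured by the share made of its change in Wiberg bond order from end to end of the path. The barrier comes to 17.3 kcal/mol, the reaction energy to -17.7 kcal/mol. The saddle point has N6-C4 at 2.00 Å (bond order 0.41) and N5-C7 at 2.31 Å (bond order 0.28). The 434 steps of its class, computed alike, have a median of 35% for how far the two forming bonds have come at the saddle point, and eight of ten lie between 26% and 39%; here it is 36% on the mean: this step lies inside that span. Up to a reaction energy of -21.0 kcal/mol, their median, these steps make up the more downhill half, with saddle points at a median of 34%; the other half at 37%: in this class the bonds have come less far at the saddle points of the more downhill steps; this step is of the less downhill half. Three classes, computed alike and ordered by their median reaction energies, each with that median and, behind it, the median of how far the bonds have come at its saddle points: a retro-Diels-Alder loss of dinitrogen from the bicyclic adduct of an azine and an alkene, 196 steps: -35.2 kcal/mol, 39%; this step's class, 434 steps: -21.0 kcal/mol, 35%; a Diels-Alder reaction of an azine with an alkene, 210 steps: -7.0 kcal/mol, 42%. In this step's class the bonds have come within 9 points of the class's median in eight of ten or more of the steps: so much to allow for on a next step of the class; less far the more downhill that next step is. At the more reliable ωB97M-V/def2-TZVP the median reaction energy for the Diels-Alder reaction of an azine with an alkene would be about -13 kcal/mol in place of -7.0 kcal/mol.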